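What stands around the reacting atoms can be read off the reaction as drawn, `[CH:3]#[N+:6][S-:5].C[C:9](c1ncco1)=[O:2]>>C[C@:9]1(c2ncco2)[S:5][N:6]=[CH:3][O:2]1`. The step drawn here, read from left to right, is a 1,3-dipolar cycloaddition of a nitrile sulfide to a carbonyl group.

The nitrile sulfide `[CH:3]#[N+:6][S-:5]` is a chain of three heavy atoms. C3 carries one hydrogen and no other group, and a triple bond joins it to N6, which bears the formal positive charge. S5 stands at the other end of the chain with the formal negative charge and has no further group. The carbonyl partner `C[C:9](=[O:2])c1ncco1` is a ketone. Its carbon, C9, holds O2 by a double bond and carries a methyl group and an oxazole ring. The ring is attached through its carbon between the ring oxygen and the ring nitrogen. This five-membered ring keeps the same connections on both sides of the arrow, and the methyl group stays on C9.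

Two bonds form, each joining one end of the nitrile sulfide to one atom of the carbonyl group: C3-O2 at the carbon end and S5-C9 at the sulfur end. O2-C9 drops to a single bond. C3-N6, triple in the nitrile sulfide, is double in the product. The connection between nitrogen and sulfur stays in place, and no bond breaks as drawn.

The product `C[C@@:9]1(c2ncco2)[O:2][CH:3]=[N:6][S:5]1` contains a new five-membered ring of C9, S5, N6, C3 and O2, and it has no formal charges. C9 now bears four different groups and is drawn with one configuration.

Both barriers are electronic energies in the gas phase, counted from the separated molecules, on geometries from B3LYP-D3(BJ)/def2-SVP. Between B3LYP-D3(BJ)/def2-SVP and ωB97M-V/def2-TZVP this step's barrier moves by +4.1 kcal/mol: from 3.0 kcal/mol to 7.1 kcal/mol. That move has a median of +2.8 kcal/mol in its class (42 steps computed alike) and runs from +2.0 kcal/mol to +3.9 kcal/mol in eight of ten: this step lies over the upper end of that span. The barrier at B3LYP-D3(BJ)/def2-SVP with the class's median added came within 1.1 kcal/mol of the barrier at ωB97M-V/def2-TZVP in eight of ten or more of these steps: allow for as much on a next step of the class. On this step itself 3.0 kcal/mol with the median added gives 5.8 kcal/mol, 1.3 kcal/mol from the 7.1 kcal/mol at ωB97M-V/def2-TZVP: outside that allowance; without the median added the miss is 4.1 kcal/mol; this step is itself among the 42 steps counted.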